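In `C[C:7]([O:6][C@@H:8](C(N)=O)[CH:3]=[CH2:1])=[CH2:5]` and `C[C:7]([O:6][C@@H:8](C1OCCO1)[CH:3]=[CH2:1])=[CH2:5]` the atom C8 bears the ether oxygen O6, the alkene carbon C3 and one further group. That group is a carbamoyl group in the first molecule and a dioxolanyl group in the second, and the two reactions differ in nothing else. On the other side of O6 stands C7, which carries a methyl group and the methylene end C5, while C3 ends in the methylene carbon C1. The six atoms C1, C3, C8, O6, C7 and C5 form the ring of the transition state. In the same step, C5-C1 forms and O6-C8 breaks. C7-O6 rises to a double bond, C8-C3 rises to a double bond, C5-C7 drops to a single bond and C3-C1 drops to a single bond. The varied group sits directly on C8, a ring atom at one end of the breaking bond.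

From these structures the forecaster reasoned that the carbon-oxygen bond would break somewhat ahead of the forming carbon-carbon bond. C8 should then develop partial positive charge and partial double-bond character toward C3. The forecaster argued that the carbamoyl group would conjugate with the emerging double bond and would stabilize the transition state. The dioxolanyl group would have no pi system to share, and its two oxygens should pull electron density from C8 through the sigma framework. The forecaster concluded that the carbamoyl member would have the lower barrier and that a definite gap would separate the two.

For the energies from here on, the level is ωB97M-V/def2-TZVP//B3LYP-D3(BJ)/def2-SVP in the gas phase and the energies are given in electronic energy, unless something else is named; a barrier is counted from the reactant at its lowest located minimum. The blind forecast that the carbamoyl member would have the lower barrier holds: the barrier in electronic energy above the reactant at its lowest located minimum at ωB97M-V/def2-TZVP//B3LYP-D3(BJ)/def2-SVP in the gas phase for the carbamoyl member, 32.6 kcal/mol, is lower than that for the 1,3-dioxolan-2-yl member, 33.8 kcal/mol. As for the size of the gap, the blind forecast of 2.5 kcal/mol for the gap by which the carbamoyl member would lie below the other, both barriers taken in electronic energy above the reactant at its lowest located minimum at ωB97M-V/def2-TZVP//B3LYP-D3(BJ)/def2-SVP in the gas phase, came out 1.3 kcal/mol too large, which counts as a hit. The barrier in electronic energy above the reactant at its lowest located minimum at ωB97M-V/def2-TZVP//B3LYP-D3(BJ)/def2-SVP in the gas phase of the 1,3-dioxolan-2-yl member lies 1.2 kcal/mol above that of the carbamoyl member.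

For the two transition states, the charges are IAO charges and the bond orders are of Wiberg's kind, in the IAO basis, at B3LYP-D3(BJ)/def2-SVP. Beginning at O6-C8, the bond on C8, the two members are about the same in the share of its change in bond order that O6-C8 has made, the charge on C5, the charge on O6 and the charge on C1, all at the transition state. Then comes C5-C1, and there the share of its change in bond order that C5-C1 has made at the transition state of the 1,3-dioxolan-2-yl member, 32%, is larger than that at the transition state of the carbamoyl member, 26%. At the transition state of the carbamoyl member, C5-C1 is less advanced than O6-C8. On C8 itself, the charge on C8 at the transition state of the carbamoyl member, -0.04 e, is more negative than that at the transition state of the 1,3-dioxolan-2-yl member, -0.01 e. At the end of the step, the reaction energy in electronic energy between the separate, relaxed molecules of the two sides at ωB97M-V/def2-TZVP//B3LYP-D3(BJ)/def2-SVP in the gas phase for the carbamoyl member, -22.3 kcal/mol, is lower than that for the 1,3-dioxolan-2-yl member, -18.7 kcal/mol. For comparison, the barrier in electronic energy above the reactant at its lowest located minimum at B3LYP-D3(BJ)/def2-SVP in the gas phase for the carbamoyl member, 25.4 kcal/mol, is lower than that for the 1,3-dioxolan-2-yl member, 27.0 kcal/mol.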